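A: Take the groups in the drawing: `C[C@@H:6]1[CH:4]=[C:1](c2ccccc2Cl)[CH2:5][C:9]1=[O:3]>>C/[CH:6]=[CH:4]/[C:1](c1ccccc1Cl)=[CH2:5].[C-:9]#[O+:3]`. In the reactant C6 carries a methyl group and is bonded to the carbonyl carbon C9. C5 is a methylene that links C9 to C1. C1 carries a chlorophenyl group, with the chlorine ortho to the point of attachment, and it is double-bonded to C4. C4 holds one hydrogen and is bonded to C6.

B: So the carbonyl carbon has two ring neighbours, one with a methyl group and one without. Where does the double bond stand relative to it?

A: C6 stands between C4 and C9, and C5 stands between C1 and C9. The ring has five atoms, all of them carbon.

B: What has to change to get to the right-hand side?

A: C6-C9 and C5-C9 break, and C9 leaves with O3. In that fragment C9-O3 rises to a triple bond. C6-C4 and C1-C5 rise to double bonds, and C4-C1 drops to a single bond. The right-hand side shows a diene with the methyl group on C6 and the chlorophenyl group on C1. The step drawn here, read from left to right, is a cheletropic loss of carbon monoxide from a cyclic ketone to a diene.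

B: Before any numbers, what would one expect from these structures?

A: The forecaster reasoned that the two ring bonds would break in a single concerted event. It expected one transition state on the path and no intermediate.

B: And the height of the barrier?

A: The forecaster argued that two strong carbon-carbon bonds would have to break. It expected the gain from carbon monoxide and the new double bonds to arrive only late. The chlorophenyl group on C1 should help a little by conjugating with the forming diene. The methyl group on C6 should help a little by stabilising radical-like character on that carbon. The forecaster concluded that the barrier would sit a little under that of the unsubstituted ring.

B: Would the two breaking bonds be equivalent?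

A: The forecaster reasoned that the bond to the more substituted carbon C6 should lengthen first, so C6-C9 should change before C5-C9.

B: And the place of the transition state?

A: The forecaster concluded that the transition state would lie midway between reactant and products, with the diene only partly formed.

B: Then let us go to the calculation. What are the terms?

A: What follows is electronic energy at B3LYP-D3(BJ)/def2-SVP in the gas phase wherever nothing else is named, with each barrier counted from the minimum at the reactant end of the path. Charges are IAO charges and bond orders are Wiberg bond orders in the IAO basis.

B: What do the two ring bonds at C9 look like at a point on the climb?

A: 26% into the stretch of the path in which the bonds change, the electronic energy at B3LYP-D3(BJ)/def2-SVP in the gas phase stands at 36.0 kcal/mol above the minimum at the reactant end of the path; C6-C9 is 1.91 Å long (bond order 0.70), C5-C9 is 1.67 Å long (0.85).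

B: How high is the top of the climb?

A: The calculation gives a barrier of 51.5 kcal/mol in electronic energy above the minimum at the reactant end of the path at B3LYP-D3(BJ)/def2-SVP in the gas phase. Beside it stands a barrier of 53.3 kcal/mol in electronic energy above the minimum at the reactant end of the path at ωB97M-V/def2-TZVP//B3LYP-D3(BJ)/def2-SVP in the gas phase. The blind forecast of 46.0 kcal/mol for the barrier in electronic energy above the minimum at the reactant end of the path at B3LYP-D3(BJ)/def2-SVP in the gas phase lies 5.5 kcal/mol under the calculated value.

B: Where on the path does that top lie?

A: The transition state comes at 53% of the stretch of the path in which the bonds change. The blind forecast that the transition state would be central holds: judged by how far the bond changes have come, the transition state is central.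

B: Do the two ring bonds change together or one after the other?

A: C6-C9 reaches half of its change at 45% of the stretch of the path in which the bonds change, and C5-C9 reaches half of its change at 52% of that stretch. The blind forecast that C6-C9 would change before C5-C9 along the path has the numbers leaning in its favour: they put C6-C9 ahead, though not by enough on every measure for a firm call. As for the shape of the path, the forecast that the path would run in one stage holds: along the path the bonds change in one stage.

B: What is left of the two ring bonds at C9 beyond the transition state?

A: 98% into the stretch of the path in which the bonds change, the electronic energy at B3LYP-D3(BJ)/def2-SVP in the gas phase stands at 35.1 kcal/mol above the minimum at the reactant end of the path; C6-C9 is 2.66 Å long (bond order 0.05), C5-C9 is 2.65 Å long (0.06). At 98% of that stretch the path is not yet at its end: the energy there lies 7.2 kcal/mol above the minimum at the product end of the path. The step has a reaction energy of 27.9 kcal/mol in electronic energy between the minima at the two ends of the path at B3LYP-D3(BJ)/def2-SVP in the gas phase. This step's reaction energy is better taken from ωB97M-V/def2-TZVP, which on the same geometries gives +23.2 kcal/mol.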